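The forecaster could see the drawn structures, the list of bonds that change, the level and the medium; it could see no number of the calculation. The drawing offers this much. The reactant `CC(=O)c1ccc([C@H:2]2[CH2:4][C:3](=O)[O:5]2)cc1` carries a four-membered lactone ring on a benzene ring, and that benzene ring bears an acetyl group para to the lactone. Inside the lactone, C2 holds the aryl group and is joined to O5 and C4; C3 is joined to O5 and C4 and keeps its exocyclic carbonyl oxygen. Two bonds break, C4-C3 and C2-O5. C4-C2 rises to a double bond, and O5-C3 rises to a double bond. The products are `C=Cc1ccc(C(C)=O)cc1` and `O=C=O`.

From this drawing alone the forecaster reasoned toward a picture of the transition state. It reasoned that oxygen leaving the benzylic C2 would build positive character there, and it expected the aryl ring to delocalise that character. The forecaster pictured C2-O5 as considerably stretched at the transition state. It thought C3 would retain carboxylate character, and it expected C4-C3 to be only beginning to lengthen. The forecaster judged the reaction to be strongly exothermic, and it concluded that the transition state would lie early overall. Two strong sigma bonds would have to break in a formally forbidden sense, and that should give the step its barrier. The forecaster expected the para-acetyl group to raise this barrier by destabilising the positive character at C2.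

Each of these points can now be taken up in turn against the optimised structures. The lengths come first. In the optimised reactant, the two ring bonds that break stand with C4-C3 at 1.53 Å at the reactant end of the path and C2-O5 at 1.46 Å. The carbon-carbon ring bond then comes out with C4-C3 at 1.73 Å at the transition state. The forecast of 1.75 Å for C4-C3 was 0.02 Å too long, which counts as a hit. The carbon-oxygen ring bond appears with C2-O5 at 2.23 Å. The forecast of 2.05 Å for C2-O5 was 0.18 Å too short.

Turning to the bonding, by bond order is meant the Wiberg bond order in the IAO basis, by charge the IAO charge, at B3LYP-D3(BJ)/def2-SVP. The two breaking bonds show a C4-C3 bond order of 0.63 at the transition state and a C2-O5 bond order of 0.17. The other two bonds of the ring show a C4-C2 bond order of 1.22 and an O5-C3 bond order of 1.49. C4-C3 has covered 34% of the way to its product bond order, and C2-O5 has covered 81% of the way to its product bond order. On average the two breaking bonds stand at 58% of their change in bond order. The blind forecast that the transition state would be early does not hold: this is a central transition state. The path has a single stage. The ring oxygen is assigned a charge of -0.37 e on O5 at the reactant end of the path and a charge of -0.52 e on O5 at the transition state. The methylene carbon is assigned a charge of -0.33 e on C4 at the reactant end of the path and a charge of -0.37 e on C4 at the transition state.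

The energies are the last question. The level is ωB97M-V/def2-TZVP//B3LYP-D3(BJ)/def2-SVP in the gas phase and the energies are given in electronic energy, unless something else is named; a barrier is counted from the minimum at the reactant end of the path. For the step as a whole, the calculation arrives at a reaction energy in electronic energy between the minima at the two ends of the path at ωB97M-V/def2-TZVP//B3LYP-D3(BJ)/def2-SVP in the gas phase that comes to -13.2 kcal/mol. The ascent comes out as a barrier of 40.3 kcal/mol in electronic energy above the minimum at the reactant end of the path at ωB97M-V/def2-TZVP//B3LYP-D3(BJ)/def2-SVP in the gas phase. The blind forecast of 36.0 kcal/mol for the barrier in electronic energy above the minimum at the reactant end of the path at ωB97M-V/def2-TZVP//B3LYP-D3(BJ)/def2-SVP in the gas phase was 4.3 kcal/mol too low.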